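What changes, bond by bond, in this aryl compound, and what margin should I keep for a further step of the same class?

Let us start with the groups at the reacting atoms, as the drawing has them: `CS[C:6](=[S:7])[O:1][c:5]1cccc(-c2ccccc2)c1>>CS[C:6]([S:7][c:5]1cccc(-c2ccccc2)c1)=[O:1]`. The step drawn here, read from left to right, is a 1,3 shift of an aryl group from oxygen to sulfur in O-aryl thiono compounds.

The left-hand molecule is a dithiocarbonate. Its central carbon, C6, carries three partners: a methylsulfanyl group, S7 through a double bond, and O1 through a single bond. O1 has one further partner, C5, and that bond is the link to the aryl group. C5 belongs to a benzene ring, and both of its ring neighbours carry hydrogen. The ring has one other substituent, a phenyl group, which stands meta to C5. S7 is terminal on this side, bonded to C6 alone.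

The right-hand molecule is an isomer of the left-hand one and again a dithiocarbonate, now with the aryl group on sulfur. Here O1 is the terminal atom, and S7 stands between C6 and C5. The new bond is C5-S7, and C5-O1 is gone. In the same step, O1-C6 rises to a double bond and C6-S7 drops to a single bond. C6 in the product bears two sulfur atoms, S7 and that of the methylsulfanyl group, along with O1.

The two levels differ in how the energy is computed, not in the structures: the geometries are those of B3LYP-D3(BJ)/def2-SVP; the energies are electronic, in the gas phase; reaction energies are differences between the reactant and the product, each at its lowest located minimum. For this step the calculation gives a reaction energy of -13.9 kcal/mol at M06-2X/def2-TZVP and of -15.0 kcal/mol at ωB97M-V/def2-TZVP: a shift of -1.1 kcal/mol. Over 253 counted steps of this class, the median shift is -1.2 kcal/mol, with eight of ten between -1.5 kcal/mol and -1.1 kcal/mol; among those counted, this step lies at the upper end of that span. On a further step of the class, take 1.2 kcal/mol off the value at M06-2X/def2-TZVP, and the result estimates that step's reaction energy at ωB97M-V/def2-TZVP, with a margin of 0.3 kcal/mol, as far as that span reaches from the median; that margin is on the change of level alone. For this step the rule yields -13.9 kcal/mol less 1.2 kcal/mol, that is -15.1 kcal/mol; at ωB97M-V/def2-TZVP the calculation gives -15.0 kcal/mol; the difference, 0.1 kcal/mol, is inside the margin; taken over unchanged, the value at M06-2X/def2-TZVP would lie 1.1 kcal/mol from the one at ωB97M-V/def2-TZVP.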